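At the reactant end of the path stands the left side of this reaction: `CN(C)C(=O)[CH-:7][S@+:9](C)[CH2:6][CH:4]=[CH2:3]>>CN(C)C(=O)[C@H:7]([CH2:3][CH:4]=[CH2:6])[S:9]C`. C7 carries a formal negative charge and S9 a formal positive one, and the two atoms are bonded to each other. C7 also bears the dimethylamide group and one hydrogen. S9 also bears a methyl group and an allyl chain, which runs through C6 and C4 to C3, with the double bond drawn between C4 and C3.

As drawn, from left to right, this step is a [2,3]-sigmatropic rearrangement of an allylic sulfonium or ammonium ylide.

Which bonds have to change between the two sides of the drawing? A new bond, C3-C7, forms, and C6-S9 breaks. In the same step C3-C4 drops to a single bond and C4-C6 rises to a double bond. The chain is attached to C7 through C3 on the right side, whereas on the left side it is attached to S9 through C6. C4 stands in the middle of the chain on both sides and carries one hydrogen throughout. S9 keeps its methyl group and stays on C7, now as an uncharged sulfide sulfur. Both formal charges are gone on the right side. The dimethylamide group is drawn alike on both sides.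

With the bonds named, two conventions are needed for what comes next. For the bonds, by bond order is meant the Wiberg bond order in the IAO basis, by charge the IAO charge. For the energies, unless something else is named, an energy here is an electronic energy at B3LYP-D3(BJ)/def2-SVP in the gas phase, and a barrier is counted from the minimum at the reactant end of the path. The atoms to watch are C3 and C7 on one side, C6 and S9 on the other. 1% into the stretch of the path in which the bonds change, the electronic energy at B3LYP-D3(BJ)/def2-SVP in the gas phase stands at 0.8 kcal/mol above the minimum at the reactant end of the path; C3-C7 is 2.99 Å long (bond order 0.08), C6-S9 is 2.02 Å long (0.66).

Where does the transition state lie? The transition state comes at 27% of the stretch of the path in which the bonds change.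

How high is it? In the calculation, the climb to it comes out as a 2.4 kcal/mol barrier in electronic energy above the minimum at the reactant end of the path at B3LYP-D3(BJ)/def2-SVP in the gas phase. The same climb is an 8.8 kcal/mol barrier in electronic energy above the minimum at the reactant end of the path at ωB97M-V/def2-TZVP//B3LYP-D3(BJ)/def2-SVP in the gas phase.

How far have C3-C7 and C6-S9 changed there? The two forming and breaking bonds have made 28% of their change in bond order at the transition state, on average: by that measure (under 40% early, over 60% late) it is early; where it lies on the way, in per cent of the stretch, is another measure.

Do C3-C7 and C6-S9 change together or one after the other? Along the path C3-C7 lags behind C6-S9. C6-S9 is half changed at 34% of the stretch of the path in which the bonds change, and C3-C7 is half changed at 55% of that stretch. The path has a single stage.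

The atoms to look at again are C3, C7, C6 and S9. 48% into the stretch of the path in which the bonds change, the electronic energy at B3LYP-D3(BJ)/def2-SVP in the gas phase stands at 0.6 kcal/mol below the minimum at the reactant end of the path; C3-C7 is 2.33 Å long (bond order 0.43), C6-S9 is 2.53 Å long (0.24).

The point at 48% of that stretch is not the path's end: its energy stands 40.0 kcal/mol above the minimum at the product end of the path. The step has a -40.6 kcal/mol reaction energy in electronic energy between the minima at the two ends of the path at B3LYP-D3(BJ)/def2-SVP in the gas phase.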